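The bonds first, as everything else hangs on them: `[Rh+2:2]<-1<-2<-3<-4(<-[n:4]5ccc(cc5-c5[cH:6]cco5)-c5ccco5)(<-[cH]5[cH]1[cH]4[cH]3[cH-]25)[O:3]C(=[O:5])C(C)(C)C>>[Rh+2:2]<-1<-2<-3<-4<-5(<-[cH]6[cH]4[cH]1[cH-]3[cH]26)(<-[O:3]=C(C(C)(C)C)[OH:5])[c:6]1c(occ1)-c1[n:4]5ccc(-c2ccco2)c1`

As drawn, Rh2-C6 and H6-O5 form, and C6-H6 breaks. The change drawn is a metalation of an aromatic carbon by rhodium, with the proton passed to a bound carboxylate. Now read the metal. In the starting complex Rh2 bears cyclopentadienyl and pivalate. The pivalate sits on the metal through O3, with O5 as its carbonyl oxygen, and N4 of a pyridine ring completes the drawn set around Rh2. That pyridine carries a furan ring on the carbon next to N4 and another on the carbon opposite N4. C6 belongs to the first furan, beside the link between the rings, and H6 sits on it. OrbMol v2 (a neural network potential) gave both energies and geometries. At the end of the drawing, Rh2, N4, the linking carbons and C6 close a new ring around the metal, O5 carries the former H6, and the neutral acid stays on Rh2 through its carbonyl oxygen O3.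

What does the drawing leave open? How far is C6 from the metal at the start? How far along is H6 in the transition structure, and does it travel in a straight line? Does O3 loosen its hold on Rh2 during the transfer? Which form sets the zero of energy?

Take the shape point by point. At the start C6 is within reach of Rh2, a contact that is not drawn. Rh2-C6 is 2.19 Å at the saddle point, against 2.48 Å before the step and 2.02 Å after the step. On the breaking side, C6-H6 goes from 1.08 Å before the step to 1.28 Å in the transition structure. H6-O5 goes from 1.36 Å at the saddle to 0.98 Å after the step. The angle C6-H6-O5 measures 170° at the transition state. Around the metal, Rh2-O3 goes from 2.02 Å through 2.06 Å at the saddle point to 2.13 Å. The angle O3-Rh2-C6 measures 98° in the transition structure. The angle N4-Rh2-C6 runs from 79° at the transition state to 79° after the step.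

On to the energies. OrbMol v2 imitates ωB97M-V/def2-TZVPD; a small network trained at that level on similar steps corrected its electronic energies. The whole holds a single positive charge, and the counterion was left out. The measure is gas-phase electronic energy, from the first minimum. The step crosses a 7.6 kcal/mol barrier. The path began from one starting conformer. The barrier counts from the form with one free carboxylate arm, not from the chelate. The second minimum sits 10.5 kcal/mol below the first. Seen from the far end, the profile holds a barrier that comes to 18.1 kcal/mol for the way back. A caveat to keep in the notes: zero-point energy is missing from the electronic energies, and a hydrogen moves in this step.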